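You start from `CC[C@:1]1(CC#N)[CH2:7][C:2](=O)[O:5]1`, a molecule built on a four-membered ring with an ester linkage inside it. Look at what sits where. C1 carries an ethyl group and a cyanomethyl group, and it is bound within the ring to O5 and to C7. C7 is a plain methylene carbon. C2 is the carbonyl carbon, bound to C7 and to O5.

Now write the step out with its labels: `CC[C@:1]1(CC#N)[CH2:7][C:2](=O)[O:5]1>>CC[C:1](CC#N)=[O:5].O=[C:2]=[CH2:7]`. Compare the two sides, and you see what has to happen. C7-C1 breaks and O5-C2 breaks. C7-C2 rises to a double bond, and C1-O5 rises to a double bond. The ethyl and cyanomethyl groups stay on C1, and none of their own bonds changes.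

As drawn, from left to right, this step is a [2+2] cycloreversion of a beta-lactone to a ketene and a carbonyl compound.

So what do you want to know? How high is the saddle point between these two sides? From which point do you count it? And what happens to the number when you change the level of theory?

You need a convention before you can quote any energy. What follows is electronic energy at ωB97M-V/def2-TZVP on geometries from B3LYP-D3(BJ)/def2-SVP in the gas phase wherever nothing else is named, with each barrier counted from the reactant at its lowest located minimum.

How high, then? For this saddle point the calculation gives a barrier of 58.3 kcal/mol in electronic energy above the reactant at its lowest located minimum at ωB97M-V/def2-TZVP//B3LYP-D3(BJ)/def2-SVP in the gas phase.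

Where else can you start the count? The path of this step has a minimum at its reactant end, and that is a starting point of its own. The same saddle point then comes out with a barrier of 57.1 kcal/mol in electronic energy above the minimum at the reactant end of the path at ωB97M-V/def2-TZVP//B3LYP-D3(BJ)/def2-SVP in the gas phase.

Now keep the geometries and change the level. Keeping the structures of the saddle point and of the minima on both sides as B3LYP-D3(BJ)/def2-SVP gave them, the barrier in electronic energy above the reactant at its lowest located minimum in the gas phase is 54.2 kcal/mol at B3LYP-D3(BJ)/def2-SVP, 54.0 kcal/mol at B3LYP-D3(BJ)/6-31G(d), 62.8 kcal/mol at ωB97X-D/def2-SVP, 59.9 kcal/mol at ωB97X-D/def2-TZVP and 58.3 kcal/mol at ωB97M-V/def2-TZVP.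

How far does each change move the number? Take them in turn. In electronic energy in the gas phase, the change from B3LYP-D3(BJ)/def2-SVP to B3LYP-D3(BJ)/6-31G(d)//B3LYP-D3(BJ)/def2-SVP moves the barrier, counted from the reactant at its lowest located minimum, by 0.2 kcal/mol, which counts as about the same. Next, in electronic energy in the gas phase, the change from B3LYP-D3(BJ)/def2-SVP to ωB97X-D/def2-SVP//B3LYP-D3(BJ)/def2-SVP raises the barrier, counted from the reactant at its lowest located minimum, by 8.6 kcal/mol. Finally, in electronic energy in the gas phase, the change from B3LYP-D3(BJ)/def2-SVP to ωB97X-D/def2-TZVP//B3LYP-D3(BJ)/def2-SVP raises the barrier, counted from the reactant at its lowest located minimum, by 5.7 kcal/mol.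

And where does the step lead you, once `CCC(=O)CC#N` and `C=C=O` have formed? The calculation ends on a reaction energy of 26.8 kcal/mol in electronic energy between the minima at the two ends of the path at ωB97M-V/def2-TZVP//B3LYP-D3(BJ)/def2-SVP in the gas phase. Beside it stands a reaction energy of 25.0 kcal/mol in electronic energy between the minima at the two ends of the path at B3LYP-D3(BJ)/def2-SVP in the gas phase.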